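`C1=N[C@H]2C[C@H:2]2[CH2:1][O:8]1`

Three bonds have to be rearranged in this step: C2-H1 forms, C1-H1 breaks, and C2-C1 breaks. The reactant `C1=N[C@H]2C[C@H:2]2[CH2:1][O:8]1` is a bicycle in which a three-membered carbon ring shares an edge with a six-membered ring that holds one nitrogen and one oxygen. C2 is a carbon of that shared edge, and C1 is the methylene carbon of the six-membered ring, placed between C2 and the ring oxygen O8. H1 is a hydrogen on C1. Cutting C2-C1 opens the six-membered ring, so the product `C(=N/C1C[CH2:2]1)/[O+:8]=[CH-:1]` is an open chain attached to an intact cyclopropyl group. The hydrogen passes from C1 to the neighbouring C2, which closes the valence left open there. C1 is left with a single hydrogen; it is drawn with a formal negative charge, and its bond to a formally positive O8, C1-O8, rises to a double bond. At the saddle point C1, C2 and H1 make up a three-membered ring of reacting atoms, while the changing bond to O8 lies outside that ring.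

The saddle point and the minima on both sides of it were optimised at B3LYP-D3(BJ)/def2-SVP; the other levels are single points on these structures. How high is the barrier of such a shift with ring opening? What does the choice of level do to that number?

The convention comes ahead of any energy: what follows is electronic energy at B3LYP-D3(BJ)/def2-SVP in the gas phase wherever nothing else is named, with each barrier counted from the minimum at the reactant end of the path. The shifts are taken in turn, beginning with the same level stripped of its dispersion term. For this saddle point, going from B3LYP-D3(BJ)/def2-SVP to B3LYP/def2-SVP//B3LYP-D3(BJ)/def2-SVP, in electronic energy in the gas phase, moves the barrier, counted from the minimum at the reactant end of the path, by 0.4 kcal/mol, which counts as about the same. With the change to the remaining level, going from B3LYP-D3(BJ)/def2-SVP to ωB97M-V/def2-TZVP//B3LYP-D3(BJ)/def2-SVP, in electronic energy in the gas phase, raises the barrier, counted from the minimum at the reactant end of the path, by 2.2 kcal/mol.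

The barriers themselves can now be set side by side in that order of levels. In the calculation, keeping the structures of the saddle point and of the minima on both sides as B3LYP-D3(BJ)/def2-SVP gave them, the barrier in electronic energy above the minimum at the reactant end of the path in the gas phase is 91.7 kcal/mol at B3LYP-D3(BJ)/def2-SVP, 92.1 kcal/mol at B3LYP/def2-SVP and 94.0 kcal/mol at ωB97M-V/def2-TZVP.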